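`COC(=O)[c:9]1nc[cH:6][n:8][n:5]1.CS[C:1]#[CH:2]`

Two bonds have to be made here, C9-C2 and C6-C1, and two have to be broken, C9-N5 and N8-C6: the step in front of you is `COC(=O)[c:9]1nc[cH:6][n:8][n:5]1.CS[C:1]#[CH:2]>>COC(=O)[c:9]1nc[cH:6][c:1](SC)[cH:2]1.[N:8]#[N:5]`. Read the left side with me. `COC(=O)[c:9]1nc[cH:6][n:8][n:5]1` is a six-membered ring with three nitrogen atoms. Going round it you meet C9, a nitrogen, a carbon, C6, N8 and N5, and the last of these closes back onto C9. You see that N5 and N8 are neighbours, that C9 carries the ester group, and that C6 carries a hydrogen. Now the partner, `[CH:2]#[C:1]SC`: C2-C1 is the triple bond of an alkyne, C1 carries the sulfur with its methyl group, and C2 carries a hydrogen. So C9 is joined to C2, C6 is joined to C1, and N5 and N8 leave the ring as `N#N`. The other product is `COC(=O)[c:9]1[cH:2][c:1](SC)[cH:6]cn1`. Its ring has six members as well. In that ring C9 still carries the ester group and C1 the sulfur.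

The step drawn here, read from left to right, is a Diels-Alder reaction of a triazine or pyridazine with an alkyne in which dinitrogen leaves in the same kinetic step. From the saddle point the path followed at this level leads down to the aromatic ring and dinitrogen and passes the bicyclic adduct's geometry without stopping at a minimum.

You have the atoms in view, so let us walk along the path from the reactant end. One convention comes with the walk: unless something else is named, an energy here is an electronic energy at B3LYP-D3(BJ)/def2-SVP in the gas phase and a barrier is counted from the complex of the two partners. Also, the bond orders are of Wiberg's kind, in the IAO basis. Keep your eye on C9-C2 and C6-C1, and on the ring bonds C9-N5 and N8-C6. 2% into the stretch of the path in which the bonds change, the electronic energy at B3LYP-D3(BJ)/def2-SVP in the gas phase stands at 16.8 kcal/mol above the complex of the two partners; C9-C2 is 2.42 Å long (bond order 0.11), C6-C1 is 2.51 Å long (0.10), C9-N5 is 1.35 Å long (1.36), N8-C6 is 1.34 Å long (1.42).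

Where does the transition state lie? The transition state lies at 17% of the stretch of the path in which the bonds change. How high is the climb to it? The computed answer is a barrier that comes to 23.4 kcal/mol above the complex of the two partners, in electronic energy at B3LYP-D3(BJ)/def2-SVP in the gas phase. Next to that stands a barrier that comes to 25.0 kcal/mol above the complex of the two partners, in electronic energy at ωB97M-V/def2-TZVP//B3LYP-D3(BJ)/def2-SVP in the gas phase. How far have the four bonds moved at that saddle point? The four forming and breaking bonds have made 20% of their change in bond order at the transition state, on average: by that measure (under 40% early, over 60% late) it is early; where it lies on the way, in per cent of the stretch, is another measure.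

Do the two new bonds change one after the other, or do they move as a pair? Along the path C9-C2 and C6-C1 change together. Where along the path do they reach the middle of their change? C9-C2 is half changed at 29% of the stretch of the path in which the bonds change, and C6-C1 is half changed at 30% of that stretch. And the two bonds that break, how do they stand against the new ones? Along the path C9-C2 changes before C9-N5, and along the path N8-C6 lags behind C6-C1. Where do those two reach the middle of their change? C9-N5 is half changed at 62% of the stretch of the path in which the bonds change, and N8-C6 is half changed at 68% of that stretch. The path runs in two stages through a single transition state, with no minimum between them.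

Now turn to C9-N5 and N8-C6, the two bonds that must break, and look at the atoms N5 and N8 they hold in the ring. 76% into the stretch of the path in which the bonds change, the electronic energy at B3LYP-D3(BJ)/def2-SVP in the gas phase stands at 31.5 kcal/mol below the complex of the two partners; C9-C2 is 1.47 Å long (bond order 1.14), C6-C1 is 1.47 Å long (1.12), C9-N5 is 1.92 Å long (0.43), N8-C6 is 1.78 Å long (0.54). The point at 76% of that stretch is not the path's end: its energy stands 71.2 kcal/mol above the minimum at the product end of the path. The calculation gives a reaction energy of -102.7 kcal/mol between the minima at the two ends of the path, in electronic energy at B3LYP-D3(BJ)/def2-SVP in the gas phase.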